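`CO[C+]([CH:7]=[CH2:9])/[CH:3]=[CH:2]/c1ccccc1`

A phenyl group sits on C2, and two hydrogens sit on C9. These two carbons are the ends of a chain of five carbons. A methoxy group sits on the unlabelled carbon at the middle of that chain, which is flanked by C3 and C7 and carries the formal positive charge as drawn. C2, C3 and C7 each bear one hydrogen.

The reaction as drawn is `CO[C+]([CH:7]=[CH2:9])/[CH:3]=[CH:2]/c1ccccc1>>COC1=[CH:3][C@H:2](c2ccccc2)[CH2:9][CH+:7]1`. As drawn, from left to right, this step is a 4 pi electrocyclic ring closure of a pentadienyl cation.

What is the reactant? It is an open chain running C9, C7, the methoxy-bearing carbon, C3, C2, with two carbon-carbon double bonds drawn in it: C9-C7 on one side of the charged carbon and C3-C2 on the other. The C3-C2 double bond is drawn trans, with the phenyl group and the charged carbon on opposite sides. The phenyl ring is the one ring in the molecule as drawn.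

Which bonds change? One bond forms: C9-C2 closes between the two ends of the chain. C9-C7 drops to a single bond, and C3-C2 drops to a single bond. No bond breaks, and the methoxy and phenyl groups stay on their carbons.

What is new in the product? It holds a five-membered carbon ring. C2 is now a stereocentre, drawn with one configuration, and C9 is a ring methylene. C3 has a new double bond to the methoxy-bearing carbon, and the formal positive charge now stands on C7.

Barriers from the reactant at its lowest located minimum, in electronic energy, in the gas phase, on geometries optimised at B3LYP-D3(BJ)/def2-SVP. At B3LYP-D3(BJ)/def2-SVP this step's barrier is 26.4 kcal/mol, at ωB97M-V/def2-TZVP 22.0 kcal/mol: a move by -4.4 kcal/mol. For that change the class's median is -2.1 kcal/mol over 188 steps computed alike; eight of ten lie between -4.1 kcal/mol and -0.4 kcal/mol; this step lies under the lower end of that span. Add the class's median to a barrier at B3LYP-D3(BJ)/def2-SVP: in eight of ten or more of these steps the sum lay within 2.0 kcal/mol of the barrier at ωB97M-V/def2-TZVP; on a next step of the class allow for as much. For this step the sum did not come within the allowance: 24.3 kcal/mol, 2.3 kcal/mol from its barrier at ωB97M-V/def2-TZVP; with nothing added the two barriers lie 4.4 kcal/mol apart; this step is one of the 188 steps counted.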